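`CC(=O)[CH:8]=[N+:4]=[N-:9].CC(=O)[C:3](C)=[CH2:7]`

Student: If a paper quotes a barrier for this cycloaddition, how far does that number depend on the level named beside it?

Tutor: Start with the atoms among which the bonds change. At the saddle point the reacting atoms C8, N4, N9, C7 and C3 form a ring of five atoms. Three of them come from the diazo compound `CC(=O)[CH:8]=[N+:4]=[N-:9]`, where C8 carries an acetyl group and N9 is the terminal nitrogen with the formal negative charge. The other two come from the enone `CC(=O)[C:3](C)=[CH2:7]`, where C3 carries a methyl group and an acetyl group and C7 is the methylene end. Written out, the step is `CC(=O)[CH:8]=[N+:4]=[N-:9].CC(=O)[C:3](C)=[CH2:7]>>CC(=O)[C@@H:8]1[N:4]=[N:9][CH2:7][C@@:3]1(C)C(C)=O`.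

Read the drawn structures and the changes are plain. C8-C3 forms, and N9-C7 forms. C8-N4 drops to a single bond, and C3-C7 drops to a single bond as well. The product `CC(=O)[C@@H:8]1[N:4]=[N:9][CH2:7][C@@:3]1(C)C(C)=O` holds both acetyl groups on neighbouring ring carbons, with a nitrogen-nitrogen double bond between N4 and N9.

Now the bookkeeping. The saddle point and the minima on both sides were optimised at B3LYP-D3(BJ)/def2-SVP, and every other level named below is a single point on those geometries. One convention before any energy: unless something else is named, an energy here is an electronic energy at B3LYP-D3(BJ)/def2-SVP in the gas phase, and a barrier is counted from the separated molecules.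

How high is the barrier at the geometry's own level, and where does the product lie? For the climb the calculation gives a barrier of 12.7 kcal/mol in electronic energy above the separated molecules at B3LYP-D3(BJ)/def2-SVP in the gas phase. The product side comes with a -23.5 kcal/mol reaction energy in electronic energy between the separate, relaxed molecules of the two sides at B3LYP-D3(BJ)/def2-SVP in the gas phase.

What happens if the name of the functional stays and the basis set is exchanged? Here in electronic energy in the gas phase, the change from B3LYP-D3(BJ)/def2-SVP to B3LYP-D3(BJ)/6-31G(d)//B3LYP-D3(BJ)/def2-SVP lowers the barrier, counted from the separated molecules, by 1.2 kcal/mol. The value itself is a barrier of 11.5 kcal/mol in electronic energy above the separated molecules at B3LYP-D3(BJ)/6-31G(d)//B3LYP-D3(BJ)/def2-SVP in the gas phase.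

Next come the two levels whose names begin alike. With the first of them, in electronic energy in the gas phase, the change from B3LYP-D3(BJ)/def2-SVP to M06-2X/6-31G(d)//B3LYP-D3(BJ)/def2-SVP raises the barrier, counted from the separated molecules, by 1.9 kcal/mol. That leaves a barrier of 14.6 kcal/mol in electronic energy above the separated molecules at M06-2X/6-31G(d)//B3LYP-D3(BJ)/def2-SVP in the gas phase, beside a -32.2 kcal/mol reaction energy in electronic energy between the separate, relaxed molecules of the two sides at M06-2X/6-31G(d)//B3LYP-D3(BJ)/def2-SVP in the gas phase. With the second, in electronic energy in the gas phase, the change from B3LYP-D3(BJ)/def2-SVP to M06-2X/def2-TZVP//B3LYP-D3(BJ)/def2-SVP raises the barrier, counted from the separated molecules, by 7.0 kcal/mol. Computed there is a barrier of 19.6 kcal/mol in electronic energy above the separated molecules at M06-2X/def2-TZVP//B3LYP-D3(BJ)/def2-SVP in the gas phase, and the reaction energy appears as a -24.8 kcal/mol reaction energy in electronic energy between the separate, relaxed molecules of the two sides at M06-2X/def2-TZVP//B3LYP-D3(BJ)/def2-SVP in the gas phase.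

Two levels remain, both sharing the basis set of the one just named. For the first, in electronic energy in the gas phase, the change from B3LYP-D3(BJ)/def2-SVP to PBE0-D3(BJ)/def2-TZVP//B3LYP-D3(BJ)/def2-SVP raises the barrier, counted from the separated molecules, by 2.6 kcal/mol. For the other, in electronic energy in the gas phase, the change from B3LYP-D3(BJ)/def2-SVP to ωB97X-D/def2-TZVP//B3LYP-D3(BJ)/def2-SVP raises the barrier, counted from the separated molecules, by 7.3 kcal/mol.

So what does the whole row of barriers look like side by side? Set out in one line for this saddle point, on the geometries optimised at B3LYP-D3(BJ)/def2-SVP, the saddle point's and those of the minima on both sides, the barrier in electronic energy above the separated molecules in the gas phase comes to 12.7 kcal/mol at B3LYP-D3(BJ)/def2-SVP, 11.5 kcal/mol at B3LYP-D3(BJ)/6-31G(d), 14.6 kcal/mol at M06-2X/6-31G(d), 19.6 kcal/mol at M06-2X/def2-TZVP, 15.2 kcal/mol at PBE0-D3(BJ)/def2-TZVP and 19.9 kcal/mol at ωB97X-D/def2-TZVP.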